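`C=C/[CH:7]=[N+:9](/C)[O-:1].C1[CH:3]=[CH:8]1`

Two bonds have to be made here: C7-C3 forms and O1-C8 forms. Nothing is cut outright. The starting materials are `C=C/[CH:7]=[N+:9](/C)[O-:1]`, a nitrone carrying a vinyl group on C7 and a methyl group on N9, and `C1[CH:3]=[CH:8]1`, cyclopropene. In the nitrone, C7 is doubly bonded to N9, which bears the formal positive charge, and O1 bears the negative one. As the ring closes, C7-N9 drops to a single bond, and so does the alkene of the three-membered ring: C3-C8 drops to a single bond. The product is `C=C[C@@H:7]1[N:9](C)[O:1][C@H:8]2C[C@@H:3]12`, in which a ring of five atoms shares the C3-C8 edge with the surviving cyclopropane.

The reacting atoms O1, N9, C7, C3 and C8 form a ring of five atoms at the transition state, and the path followed here is the endo one.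

A chemist looking at this drawing has three plain questions. Do the carbon-carbon bond and the carbon-oxygen bond change together or one after the other? Where on the path does the top of the hill lie? How high is it?

Two conventions are needed for what comes next. For the bonds, bond orders are Wiberg bond orders in the IAO basis. For the energies, barriers are counted from the complex of the two partners; unless something else is named they are given in electronic energy, in the gas phase, at B3LYP-D3(BJ)/def2-SVP.

Now walk along the path from the reactant end, watching the two gaps between the partners, the one from C7 to C3 and the one from O1 to C8. On the way up, at 23% of the stretch of the path in which the bonds change the electronic energy at B3LYP-D3(BJ)/def2-SVP in the gas phase is 8.8 kcal/mol above the complex of the two partners, with C7-C3 at 2.52 Å (bond order 0.12), O1-C8 at 2.30 Å (0.15).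

The next thing to look at is the same pair of contacts further on, with the energy beside them. In the calculation, at 49% of that stretch the energy is 11.6 kcal/mol, with C7-C3 at 2.19 Å (bond order 0.39), O1-C8 at 2.03 Å (0.41).

That leaves the location of the summit itself. According to the computed profile, the transition state comes at 43% of the stretch of the path in which the bonds change. Judging its character is a separate matter, and judged by how far the bond changes have come, the transition state is early.

How high is the hill? The path's own summit amounts to a barrier of 12.1 kcal/mol in electronic energy above the complex of the two partners at B3LYP-D3(BJ)/def2-SVP in the gas phase. A single-point energy on the same geometries comes out as a barrier of 14.4 kcal/mol in electronic energy above the complex of the two partners at ωB97M-V/def2-TZVP//B3LYP-D3(BJ)/def2-SVP in the gas phase.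

The remaining question is the order of events between the two new bonds. Taking the saddle point alone, at the transition state, O1-C8 and C7-C3 are about equally far along. Over the whole course, along the path O1-C8 and C7-C3 change together.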